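`C[C:5](CF)=[O+:3][BH3-:1]`

A methyl group and a fluoromethyl group sit on C5 in the step as drawn: `C[C:5](CF)=[O+:3][BH3-:1]>>C[C@H:5](CF)[O:3][BH2:1]`.

As drawn, from left to right, this step is a hydride shift from boron to carbon in the Lewis adduct of a borane and a carbonyl compound.

What is the reactant? It is fluoroacetone bound through its oxygen to borane. A double bond joins C5 to O3, and a single bond joins O3 to B1. O3 bears a formal positive charge and B1 a formal negative one. B1 carries three hydrogens, among them H1.

Which bonds differ on the other side? H1-C5 is the new bond and B1-H1 is gone: H1 passes from B1 to C5. C5-O3 drops to a single bond.

What is the product? It is a neutral alkoxyborane, with no formal charge on O3 or B1. B1 carries two hydrogens. C5 holds four different partners, the former H1, O3 and the two carbon groups, and is a stereocentre, drawn with one defined configuration.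

One set of geometries, optimised at B3LYP-D3(BJ)/def2-SVP, serves both levels; the comparison is of electronic energies in the gas phase; by reaction energy is meant the difference between the reactant and the product, each at its lowest located minimum.

This step's reaction energy reads -37.5 kcal/mol at M06-2X/def2-TZVP and -35.3 kcal/mol at ωB97M-V/def2-TZVP; that is a shift of +2.2 kcal/mol.

Over 253 counted steps of this class, the median shift is +2.2 kcal/mol, with eight of ten between +1.8 kcal/mol and +2.6 kcal/mol; among those counted, this step lies inside that span.

For a further step of this class, the class's rule gives its reaction energy at ωB97M-V/def2-TZVP as the one at M06-2X/def2-TZVP plus 2.2 kcal/mol; the margin is 0.4 kcal/mol, that span's farthest reach from its median; such a margin covers the move from one level to the other and says nothing of the error left at the second.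

On this step -37.5 kcal/mol plus 2.2 kcal/mol gives -35.3 kcal/mol, which is the value computed at ωB97M-V/def2-TZVP to the tenth.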